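`C=C/[CH:3]=[CH:2]\[CH:6]=[CH:8]/[CH2:4]OC(C)(C)C>>C=C[CH2:3]/[CH:2]=[CH:6]\[CH:8]=[CH:4]\OC(C)(C)C`

`C=C/[CH:3]=[CH:2]\[CH:6]=[CH:8]/[CH2:4]c1ccc(F)cc1>>C=C[CH2:3]/[CH:2]=[CH:6]\[CH:8]=[CH:4]\c1ccc(F)cc1`

The two reactions drawn here belong to one class: read from left to right, each is a [1,5]-sigmatropic hydrogen shift.

The single change between the two structures is the group on C4: the tert-butoxy member has a tert-butoxy group there, joined through its oxygen, and the 4-fluorophenyl member has a benzene ring joined through a ring carbon, with fluorine on the ring carbon opposite that point. The rest of the chain is drawn alike in both. Each molecule is an open chain of seven carbons with three carbon-carbon double bonds: a vinyl end, then the double bonds C2-C3 and C8-C6 in a row. C4 is the saturated carbon at the other end of the chain, and it holds H4, a second hydrogen and the group. In both members H4-C4 breaks and H4-C3 forms. In the same step C2-C3 drops to a single bond, C6-C2 rises to a double bond, C8-C6 drops to a single bond and C4-C8 rises to a double bond. The changed group sits directly on a reacting atom: C4 is the carbon that gives up H4. The bonds inside the group stay as drawn. Each product is again an open chain of seven carbons with three double bonds: C3 is now the saturated carbon, holding the former H4 and the vinyl end, and the group stands on the double-bonded carbon C4 at the end of the chain.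

Every barrier below is an electronic energy at B3LYP-D3(BJ)/def2-SVP; the two barriers have one kind of zero: the reactant at its lowest located minimum; no structure is optimised anew in the solvent model: the geometries are the gas-phase ones; gaps of 1.0 kcal/mol or less are left uncalled.

In the gas phase the barrier is 33.3 kcal/mol for the tert-butoxy member and 35.9 kcal/mol for the 4-fluorophenyl member; the gap is 2.6 kcal/mol, and the lower barrier is the tert-butoxy member's.

In a conductor-like polarizable continuum model of acetonitrile the calculation gives 34.1 kcal/mol for the tert-butoxy member and 36.8 kcal/mol for the 4-fluorophenyl member: the two lie 2.7 kcal/mol apart, and the tert-butoxy member has the lower barrier.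

The barriers move by +0.8 kcal/mol for the tert-butoxy member and by +0.9 kcal/mol for the 4-fluorophenyl member between the gas phase and the conductor-like model of acetonitrile; the 4-fluorophenyl member's barrier less the tert-butoxy member's makes a gap of +2.6 kcal/mol before the change and of +2.7 kcal/mol after, a move of 0.1 kcal/mol.

Among 146 counted pairs that 105 reactions of the class form, the median size of a barrier's move is 0.4 kcal/mol, that of a gap's move 0.2 kcal/mol; 0.6 kcal/mol or less holds for eight of ten gaps; counted over the 58 pairs whose gap is called in the gas phase: the same order in the conductor-like model of acetonitrile in 53, the other order in none, too close to call in 5; this pair is among those counted.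

Turning to a further pair of the class, the gap in the conductor-like model of acetonitrile is estimated as the gap in the gas phase, plus or minus 0.6 kcal/mol in eight cases of ten; a barrier by itself moves by 0.4 kcal/mol in the median, at least twice as far as a gap (0.2 kcal/mol); none of these numbers says how accurate the continuum model is.

The gap of this pair moves by 0.1 kcal/mol, which lies within the 0.6 kcal/mol of eight in ten; the tert-butoxy member has the lower barrier in the gas phase and in the conductor-like model of acetonitrile alike: the order holds.

How often such an estimate holds was counted on some computed cases of the class; for further cases it may hold less often.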